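On `[H]/N=[C:9](\N)[C:2](=C)/[CH:1]=[CH:3]\[CH3:6]` the groups can be read straight off the drawing. C9 is the carbon of an amidine: it bears a doubly bonded imine nitrogen, an amino group and C2, and it has no hydrogen of its own. C2 also has no hydrogen; it carries a terminal methylene through a double bond, and it is joined to C1. C1 and C3 are the two carbons of the second double bond, each with one hydrogen, and that double bond is drawn cis, with C2 and C6 on the same side. C6 is a methyl group at the end of the chain, and H6 is one of its three hydrogens. The reaction as drawn is `[H]/N=[C:9](\N)[C:2](=C)/[CH:1]=[CH:3]\[CH3:6]>>C=[C:2]=[CH:1][CH:3]=[CH2:6].[H]/N=[CH:9]\N`. What is called its class here: steps of two public data sets, computed anew, whose bonds form, break and change in order between the same elements and in the same pattern as this one's. One molecule goes in and two come out. H6 passes from the methyl carbon to the amidine carbon: C6-H6 breaks and C9-H6 forms. C9-C2 breaks, and that parts the amidine carbon from the carbon chain. Both nitrogens and the methylene on C2 keep the bonds they have. Along the chain, C1-C3 drops to a single bond, while C6-C3 and C2-C1 each rise to a double bond. At the saddle point the reacting atoms C9, H6, C6, C3, C1 and C2 form a ring of six atoms. The chain leaves as the vinylallene `C=[C:2]=[CH:1][CH:3]=[CH2:6]`, in which C2 bears two double bonds and no other group, and C6 is a new terminal methylene. The amidine leaves as formamidine `[H]/N=[CH:9]\N`, in which C9 now bears the former H6. Geometries from B3LYP-D3(BJ)/def2-SVP; on them electronic energies in the gas phase, barriers from the minimum at the reactant end of the path. -1.0 kcal/mol: by so much this step's barrier moves from B3LYP/def2-SVP, 76.8 kcal/mol, to B3LYP-D3(BJ)/def2-SVP, 75.8 kcal/mol. The class's own record, 30 steps computed alike: a median move of -1.1 kcal/mol, eight of ten from -1.5 kcal/mol to -0.6 kcal/mol: this step lies inside that span. For a next step of this class computed alike: add the class's median to the barrier at B3LYP/def2-SVP and allow for 0.5 kcal/mol: in eight of ten or more of these steps the sum lay that near the barrier at B3LYP-D3(BJ)/def2-SVP. For this step the sum is 75.7 kcal/mol and the barrier at B3LYP-D3(BJ)/def2-SVP 75.8 kcal/mol: 0.1 kcal/mol apart, within the allowance; with nothing added the two barriers lie 1.0 kcal/mol apart; this step is one of the 30 steps counted.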